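`C=C[C:5]#[N+:3][O-:1].O=C/[CH:6]=[CH:8]/C(F)(F)F>>C=C[C:5]1=[N:3][O:1][C@@H:6](C=O)[C@@H:8]1C(F)(F)F`

`C=C[C:5]#[N+:3][O-:1].O=C/[CH:6]=[CH:8]/c1ccco1>>C=C[C:5]1=[N:3][O:1][C@@H:6](C=O)[C@@H:8]1c1ccco1`

The pair shown is made of two reactions of a single class: from left to right as drawn, a 1,3-dipolar cycloaddition of a nitrile oxide to an alkene each time.

The single change between the two reactions is the group on C8: the trifluoromethyl member carries a trifluoromethyl group there, the 2-furyl member a 2-furyl group, attached through a carbon of its ring. On the left-hand side of each reaction stand two molecules. One is common to both members: the nitrile oxide, with a vinyl group on C5, a triple bond from C5 to N3, a positive formal charge on N3 and a negative one on O1. The other is the alkene, whose double bond joins C6 and C8, with a formyl group on C6 and the varied group on C8. On the right-hand side of each reaction stands one molecule, with a five-membered ring of C5, N3, O1, C6 and C8 and no formal charges. Two bonds are new there, C5-C8 and O1-C6. None is gone outright: C5-N3 drops to a double bond, and C8-C6 drops to a single bond. The varied group stands on C8 on both sides of both reactions, directly on an atom whose bonds change; on the right-hand side that atom is a ring carbon bonded to C5 and C6.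

At neither level is a structure relaxed again: reactants and products stand as optimised at B3LYP-D3(BJ)/def2-SVP; the four reaction energies are electronic energies, computed for the gas phase; a difference of 1.0 kcal/mol or less is too close to call; above that, the lower reaction energy is the more negative or less positive one; right-hand side less left-hand side, taken between the separate, relaxed molecules of the two sides: that is either member's reaction energy.

At M06-2X/def2-TZVP the reaction energy of the trifluoromethyl member is -42.6 kcal/mol and that of the 2-furyl member -37.0 kcal/mol: a difference of 5.6 kcal/mol, and the trifluoromethyl member lies lower.

At ωB97M-V/def2-TZVP, -47.0 kcal/mol is computed as the reaction energy of the trifluoromethyl member, -42.4 kcal/mol as that of the 2-furyl member; the trifluoromethyl member's reaction energy is the lower of the two, by 4.6 kcal/mol.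

On paper, the 2-furyl member's reaction forwards and the trifluoromethyl member's backwards add up to an exchange, whose energy is the 2-furyl member's reaction energy less the trifluoromethyl member's.

The trifluoromethyl member's reaction energy shifts by -4.4 kcal/mol between M06-2X/def2-TZVP and ωB97M-V/def2-TZVP; the 2-furyl member's shifts by -5.4 kcal/mol; the difference was +5.6 kcal/mol and becomes +4.6 kcal/mol: a change of 1.0 kcal/mol.

Within the class (865 counted pairs from 961 reactions), one reaction energy shifts by 4.3 kcal/mol and a pair's difference by 0.3 kcal/mol (median sizes); in eight pairs out of ten the difference changes by 0.7 kcal/mol at most; a lower member can be named at M06-2X/def2-TZVP in 595 pairs: at ωB97M-V/def2-TZVP the same member is lower in 561, the other in none, and the call is too close in 34; this pair is part of that count.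

Given a further pair from this class, the difference at ωB97M-V/def2-TZVP can be put equal to the one at M06-2X/def2-TZVP, a rule that is off by 0.7 kcal/mol or less eight times out of ten; of the 595 ranked pairs the ranking survives in 561; one reaction energy alone shifts by 4.3 kcal/mol in the median, at least double the 0.3 kcal/mol of a difference; agreement between the two settings is counted; the accuracy of either level is a separate matter.

Held against that rule, this pair's difference changes by 1.0 kcal/mol, outside the rule's 0.7 kcal/mol; the ranking is the same both times: the trifluoromethyl member lies lower at M06-2X/def2-TZVP and at ωB97M-V/def2-TZVP.

How often such an estimate holds was counted on some computed cases of the class; for further cases it may hold less often.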